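Question: which bonds does the step `COC(=O)[c:1]1nc[cH:7][n:8][n:5]1.C[C:2]#[CH:3]>>COC(=O)[c:1]1nc[cH:7][c:2](C)[cH:3]1.[N:8]#[N:5]` make and break, and what stands at its reacting atoms?

C1-C3 and C7-C2 have to be made, and C1-N5 and N8-C7 have to be broken. The step drawn here, read from left to right, is a Diels-Alder reaction of a triazine or pyridazine with an alkyne in which dinitrogen leaves in the same kinetic step. From the saddle point the path followed at this level leads down to the aromatic ring and dinitrogen and passes the bicyclic adduct's geometry without stopping at a minimum.

On the left stands `COC(=O)[c:1]1nc[cH:7][n:8][n:5]1`, a six-membered triazine ring with three nitrogen atoms, two of which, N5 and N8, are bonded to each other. Its partner `[CH:3]#[C:2]C` is propyne, a three-carbon alkyne. On the right stand `COC(=O)[c:1]1[cH:3][c:2](C)[cH:7]cn1`, a pyridine ring with one nitrogen atom, and `[N:8]#[N:5]`, dinitrogen, made up of N5 and N8. In the triazine, C1 lies between N5 and the third ring nitrogen, which carries no label, and it bears the methyl ester group. C7 is bonded to N8 and bears a hydrogen atom. In propyne, C2 bears the methyl group, and C3, the terminal carbon, bears a hydrogen atom. The pyridine ring is closed by C1-C3 and C7-C2, and its ester group and its methyl group stand on C1 and C2, with C3 and its hydrogen atom between them.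

One set of geometries, optimised at B3LYP-D3(BJ)/def2-SVP, serves both levels; a reaction energy is the difference between the separate, relaxed molecules of the two sides; the energies are electronic, in the gas phase. From B3LYP/def2-SVP to B3LYP-D3(BJ)/def2-SVP this step's reaction energy goes from -101.0 kcal/mol to -103.7 kcal/mol, a shift of -2.7 kcal/mol. For this class (156 counted steps), the shift has a median of -3.9 kcal/mol, eight of ten from -5.6 kcal/mol to -2.8 kcal/mol; this step, one of those counted, lies over that span. For a further step in this class, the estimate of the reaction energy at B3LYP-D3(BJ)/def2-SVP is the value at B3LYP/def2-SVP less 3.9 kcal/mol, with a margin of 1.7 kcal/mol, as far as that span reaches from the median; the margin tells how well the one level can stand in for the other in this class, not how accurate either is. Worked on this step, -101.0 kcal/mol less 3.9 kcal/mol makes -104.9 kcal/mol; the calculation at B3LYP-D3(BJ)/def2-SVP has -103.7 kcal/mol, 1.2 kcal/mol away, inside the margin; a step beyond the span's end nearer the median can still lie inside the margin, which is the span's longer side.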